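`COC(=O)C[N+:7](=[CH2:4])[O-:6].C/[CH:2]=[CH:1]/C=O`

The ring of atoms in which the bonds change has five members at the saddle point, C4, N7, O6, C2 and C1, and the reaction as drawn shows where each of them stands: `COC(=O)C[N+:7](=[CH2:4])[O-:6].C/[CH:2]=[CH:1]/C=O>>COC(=O)C[N:7]1[CH2:4][C@@H:1](C=O)[C@H:2](C)[O:6]1`. As drawn, from left to right, this step is a 1,3-dipolar cycloaddition of a nitrone to an alkene. Three of these atoms, C4, N7 and O6, belong to the nitrone `C=[N+]([O-])CC(=O)OC`, and the other two, C1 and C2, belong to the alkene `C/C=C/C=O`.

In the nitrone, C4 is a methylene end, bound to N7 by a double bond and carrying two hydrogens. N7 bears the formal positive charge. O6 is bound to N7 by a single bond and bears the formal negative charge. The third substituent on N7 is a methylene group that carries a methyl ester group, and no bond of this side chain stands among those that change.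

In the alkene, C1 and C2 are joined by a double bond drawn with the trans arrangement. Each of the two carbons carries one hydrogen. C2 also bears a methyl group, and C1 bears an aldehyde group, whose carbonyl carbon is bound directly to C1.

Two bonds form. C4-C1 joins the methylene end of the nitrone to the alkene carbon that bears the aldehyde group. O6-C2 joins the nitrone oxygen to the alkene carbon that bears the methyl group. C4-N7 drops to a single bond, and C1-C2 drops to a single bond. N7-O6 is drawn as a single bond on both sides of the arrow.

The product `COC(=O)C[N:7]1[CH2:4][C@@H:1](C=O)[C@H:2](C)[O:6]1` is a neutral molecule, and the formal charges on N7 and O6 are gone from it. It contains a five-membered ring, an isoxazolidine, with N7, C4, C1, C2 and O6 in that order around it. In this ring N7 still carries the side chain with the ester group, C4 remains a methylene group, C1 holds the aldehyde group, and C2 holds the methyl group and is bound to O6. C1 and C2 are drawn as stereocentres. The transition state of the step is endo, with the aldehyde's carbonyl group s-trans to the reacting C1-C2 double bond.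

Energies are electronic, at B3LYP-D3(BJ)/def2-SVP in the gas phase, counted from the complex of the two partners; how far a bond has come means the share made of its change in Wiberg bond order between the path's two ends. The step has a barrier of 11.8 kcal/mol and a reaction energy of -20.2 kcal/mol. At the saddle point C4-C1 measures 2.24 Å (bond order 0.35) and O6-C2 measures 1.95 Å (bond order 0.43). At the saddle point the two forming bonds have come 40% of their way on the mean; its class, 415 steps computed alike, has a median of 39%, with eight of ten from 30% to 42%: this step lies inside that span. Cut in two at their median reaction energy, -20.9 kcal/mol, these steps part so: the more downhill half has its saddle points at a median of 37%, the other half at 41%: in this class the bonds have come less far at the saddle points of the more downhill steps; this step is of the less downhill half. The 87 classes computed alike, cut in three by their median reaction energies: in the most downhill third (-107.9 kcal/mol to -31.5 kcal/mol) the classes' saddle points lie at a median of 27%, in the middle third at 39%, in the third at the uphill end (-9.5 kcal/mol to +39.7 kcal/mol) at 51%; this step's class, at -20.9 kcal/mol, is of the middle third; for related steps textbooks know this direction, the more downhill the earlier the saddle point, as the Hammond postulate.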